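Question: how far along its path does the saddle point of this step lie, and where does that stand among the steps of its class?

The path starts at the reactant end, before any bond has started to change, with a single molecule that holds three rings. As drawn, the reaction is `O=[c:9]1[o:5][n:3][c:6](-[c:8]2cccc(-c3ccco3)c2)[o:7]1>>O=[C:9]=[O:5].c1coc(-c2ccc[c:8]([N:3]=[C:6]=[O:7])c2)c1`. As drawn, from left to right, this step is a loss of carbon dioxide from a dioxazolone to an isocyanate (the Lossen type).

The ring that reacts has five members, running C9, O5, N3, C6, O7 and back to C9. C9 is a carbonyl carbon: it carries an exocyclic oxygen by a double bond and is joined by single bonds to the ring oxygens O5 and O7. N3 has a single bond to O5 and a double bond to C6, and it carries no substituent. C6 has a single bond to O7 and bears the one substituent of this ring, an aryl group joined through C8.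

C8 is a carbon of a benzene ring. Both ring carbons next to C8 carry hydrogen, and the benzene ring has its second substituent in the meta position to C8. That substituent is a furan ring, joined through the carbon next to the furan oxygen.

Now the bonds. Two of the five ring bonds break, N3-O5 and C9-O7, and the ring opens into two fragments. C8-C6, which also breaks, lies outside the ring. One new bond forms, C8-N3, so the aryl group passes from C6 to its neighbour N3 in the same step. C6-O7 rises to a double bond, and O5-C9 rises to a double bond as well.

On the right of the arrow stand two molecules. C9 leaves with O5 and its exocyclic oxygen as carbon dioxide. N3, C6 and O7 remain as a chain of three atoms joined by two double bonds, the isocyanate, and N3 now bears the aryl group through C8. The benzene ring and the furan ring keep all their ring bonds, and the link between them stays in place.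

How far a bond has come means the share that it has made of its change in Wiberg bond order between the path's two ends; energies are electronic, at B3LYP-D3(BJ)/def2-SVP, in the gas phase, counted from the minimum at the reactant end of the path. The barrier comes to 42.3 kcal/mol, the reaction energy to -45.7 kcal/mol. The saddle point in numbers: C8-N3 2.14 Å (bond order 0.18), C8-C6 1.53 Å (bond order 0.84), N3-O5 1.94 Å (bond order 0.34) and C9-O7 2.08 Å (bond order 0.22). The 65 steps of its class, computed alike, have a median of 45% for how far the four forming and breaking bonds have come at the saddle point, and eight of ten lie between 44% and 46%; here it is 45% on the mean: this step lies at that median. Of these steps the half with a reaction energy of -46.0 kcal/mol or under has its saddle points at a median of 45%, the other half at 46%: within a point of each other: in this class the two halves do not part; this step is of the less downhill half. Its class beside two others computed alike, in the order of their median reaction energies; each gives that median and the median of how far the bonds have come at the saddle points: this step's own class, 65 steps: -46.0 kcal/mol, 45%; 54 steps of the kind a ring closure of an alpha-diazoimine to a 1,2,3-triazole: -22.4 kcal/mol, 20%; 46 steps of the kind a 1,3-shift of a silyl group from nitrogen to oxygen: +9.2 kcal/mol, 51%. Within one point of the median of this step's class: there lie eight of ten or more of its steps, and so much a next step of the class has to allow for.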